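`C[N+:2](=[CH2:1])[N-:5]C(=O)C(F)(F)F.c1cc([C:6]#[CH:9])ccn1>>C[N:2]1[CH2:1][C:6](c2ccncc2)=[CH:9][N:5]1C(=O)C(F)(F)F`

`C[N+:2](=[CH2:1])[N-:5]C(=O)C(F)(F)F.N#CC[C:6]#[CH:9]>>C[N:2]1[CH2:1][C:6](CC#N)=[CH:9][N:5]1C(=O)C(F)(F)F`

The two reactions drawn here belong to one class: read from left to right, each is a 1,3-dipolar cycloaddition of an azomethine imine to an alkyne.

What stays the same in both reactions is the azomethine imine and the reacting part of the alkyne. The azomethine imine is a chain of three atoms, C1, N2 and N5. C1 is a methylene end doubly bonded to N2, N2 bears a methyl group and a formal positive charge, and N5 bears a formal negative charge and a trifluoroacetyl group. Each alkyne is terminal: C6 and C9 share a triple bond, and C9 carries a hydrogen. In the 4-pyridyl member and the cyanomethyl member alike, C1-C6 forms and N5-C9 forms, while C1-N2 drops to a single bond and C6-C9 drops to a double bond. As drawn, no bond breaks, and the nitrogen-nitrogen bond stays in place.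

The one group that is changed sits on C6, an atom that gains a bond. In the 4-pyridyl member it is a pyridine ring, joined through the carbon opposite its nitrogen. In the cyanomethyl member it is a methylene group carrying a cyano group.

Each product is a neutral five-membered ring with two adjacent nitrogens and one carbon-carbon double bond. Its ring atoms run N2, C1, C6, C9, N5. The methyl group stays on N2, the trifluoroacetyl group on N5, and the changed group on C6, which is now a doubly bonded ring carbon.

Both members' barriers are counted from the separated molecules; all barriers here are electronic energies in the gas phase; each structure is the one optimised at B3LYP-D3(BJ)/def2-SVP, whatever the level of its energy; gaps of 1.0 kcal/mol or less are left uncalled. At B3LYP/def2-SVP, the 4-pyridyl member has a barrier of 14.9 kcal/mol and the cyanomethyl member one of 13.6 kcal/mol; between the two lies a gap of 1.3 kcal/mol, the cyanomethyl member being the lower. At B3LYP-D3(BJ)/def2-SVP the calculation gives 6.6 kcal/mol for the 4-pyridyl member and 5.4 kcal/mol for the cyanomethyl member; between the two lies a gap of 1.2 kcal/mol, the cyanomethyl member being the lower. The barriers move by -8.3 kcal/mol for the 4-pyridyl member and by -8.2 kcal/mol for the cyanomethyl member between B3LYP/def2-SVP and B3LYP-D3(BJ)/def2-SVP; with its sign, as the cyanomethyl member's barrier less the 4-pyridyl member's, the gap reads -1.3 kcal/mol and then -1.2 kcal/mol: a move of 0.1 kcal/mol. Across 150 counted pairs of 171 reactions in this class, a gap moves by 0.5 kcal/mol in the median where a barrier moves by 8.2 kcal/mol (sizes alone), and by 1.1 kcal/mol or less in eight pairs of ten; the order that is called at B3LYP/def2-SVP, in 103 pairs, stands at B3LYP-D3(BJ)/def2-SVP in 94, is turned round in 1 and is too close to call in 8; the class's count takes in this pair too. If a further pair of this class is in question, the gap at B3LYP-D3(BJ)/def2-SVP is estimated as the gap at B3LYP/def2-SVP, plus or minus 1.1 kcal/mol in eight cases of ten; the barriers themselves move at least twice as far: 8.2 kcal/mol in the median against 0.5 kcal/mol; what is counted is what the change of level does to a pair's gap, not the error of either level. This pair's own move of the gap, 0.1 kcal/mol, lies within the 1.1 kcal/mol that covers eight cases of ten; and the order stands: the lower barrier is the cyanomethyl member's at B3LYP/def2-SVP and at B3LYP-D3(BJ)/def2-SVP.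

How often such an estimate holds was counted on some computed cases of the class; for further cases it may hold less often.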